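On seeing `N#[C:5]/[NH+:6]=[C-:9]\[CH:3]=[C:2]=[NH:4]` beside `[H]/[N:4]=[C:2](\[C:5]#N)[CH:3]=[C:9]=[NH:6]`, the forecaster thought of a cyano group that would travel from nitrogen to carbon along a conjugated chain. As drawn, the cyano carbon C5 is bonded to N6, which bears the formal positive charge, and the neighbouring C9 bears the formal negative charge. C9 is joined to C3, C3 to C2, and C2 carries the terminal nitrogen N4. In the product C5 is bonded to C2, and neither N6 nor C9 bears a formal charge.

The forecaster reasoned that a step from a charge-separated species to a neutral one should release much energy. From that it inferred that the transition state should look like the reactant, and that both bonds to the migrating carbon would therefore still be close to their starting condition. The forecaster pictured the cyano carbon as a bridge between N6 and C2 in a cyclic arrangement, which it thought would soften the cost of parting from nitrogen. The forecaster argued that the C2 end would act as the nucleophile, and that C5 should be the more electrophilic for its place on a cationic nitrogen. Against this the forecaster assumed some double-bond character between N6 and C5, and it reasoned that the chain would have to bend round. On balance a barrier of middling height was expected, with an early saddle point.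

The geometry comes before the energies. In the optimised saddle point five of the six labelled atoms form a ring, and it is marked by a single imaginary frequency of 510i cm-1. For the bond to carbon, the structure has C2-C5 at 1.88 Å at the transition state, against C2-C5 at 1.46 Å at the product end of the path. On this distance, the blind forecast of 2.10 Å for C2-C5 at the transition state came out 0.22 Å too long. The bond to nitrogen starts with N6-C5 at 1.36 Å at the reactant end of the path, and the saddle point shows N6-C5 at 1.49 Å at the transition state. The forecast of 1.70 Å for N6-C5 came out 0.21 Å too long.

The motion across the saddle point can be divided between these two bonds. In the calculation, of the stretching of the two forming and breaking bonds in the imaginary mode, C2-C5 makes up 87%, and of the stretching of the two forming and breaking bonds in the imaginary mode, N6-C5 makes up 13%.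

How far has the bonding changed at this geometry? A convention is needed: by bond order is meant the Wiberg bond order in the IAO basis, by charge the IAO charge, at B3LYP-D3(BJ)/def2-SVP. The analysis assigns a bond order of 0.47 for C2-C5 at the transition state and a bond order of 0.87 for N6-C5. Expressed as progress, C2-C5 has made 45% of its change in bond order, while N6-C5 has made 23% of its change in bond order. The chain that links the two termini shows a bond order of 1.50 for C3-C9 and a bond order of 1.54 for N6-C9 on the side that releases the cyano group. On the side that receives it there are a bond order of 1.23 for C2-C3 and a bond order of 2.06 for C2-N4. Over the whole course of the step, along the path the bonds change in one stage, and along the path N6-C5 lags behind C2-C5. For the average of the two bonds to C5, the two forming and breaking bonds have made 34% of their change in bond order on average at the transition state. As to the position of the saddle point, the blind forecast that the transition state would be early holds: the saddle point is early.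

The energies remain, and their convention is this: barriers are counted from the minimum at the reactant end of the path; unless something else is named they are given in electronic energy, in the gas phase, at ωB97M-V/def2-TZVP//B3LYP-D3(BJ)/def2-SVP. The two minima are separated by a reaction energy of -43.0 kcal/mol in electronic energy between the minima at the two ends of the path at ωB97M-V/def2-TZVP//B3LYP-D3(BJ)/def2-SVP in the gas phase. The climb to the saddle point is a barrier in electronic energy above the minimum at the reactant end of the path at ωB97M-V/def2-TZVP//B3LYP-D3(BJ)/def2-SVP in the gas phase that comes to 30.6 kcal/mol. Set against this value, the blind forecast of 22.0 kcal/mol for the barrier in electronic energy above the minimum at the reactant end of the path at ωB97M-V/def2-TZVP//B3LYP-D3(BJ)/def2-SVP in the gas phase came out 8.6 kcal/mol too low.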